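`O=[C:4]=[CH:2]Cl.COC(=O)OC[CH:6]=[O:9]`

The aldehyde carbon C6 carries one hydrogen, the oxygen O9 by a double bond, and a methylene group, through which an oxygen links it to a methyl carbonate group. In the other molecule, C4 stands at the centre of a cumulated unit: it holds a terminal oxygen by one double bond and C2 by another, and C2 bears the chlorine and one hydrogen. The reaction `O=[C:4]=[CH:2]Cl.COC(=O)OC[CH:6]=[O:9]>>COC(=O)OC[C@H:6]1[C@@H:2](Cl)[C:4](=O)[O:9]1` joins the two molecules. Two bonds form, C2-C6 and C4-O9. C2-C4 drops to a single bond, and C6-O9 drops to a single bond. The drawn product holds a four-membered ring of C2, C4, O9 and C6, with the chlorine on C2, the terminal oxygen on C4 and the carbonate side chain on C6.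

The saddle point of this step and the minima on both sides were optimised at B3LYP-D3(BJ)/def2-SVP; every further level in this account is a single point on those structures. How high is the barrier at each level? How far apart do the levels place it? What reaction energy does each level give? Unless something else is named, an energy here is an electronic energy at B3LYP-D3(BJ)/def2-SVP in the gas phase, and a barrier is counted from the separated molecules.

The shifts from the geometry's own level come first, beginning with three levels that share a functional and differ in basis set. For the first basis set of this group, set against B3LYP-D3(BJ)/def2-SVP, M06-2X/6-31G(d)//B3LYP-D3(BJ)/def2-SVP raises the barrier, counted from the separated molecules, by 2.6 kcal/mol, both in electronic energy in the gas phase. For the second, set against B3LYP-D3(BJ)/def2-SVP, M06-2X/6-311+G(d,p)//B3LYP-D3(BJ)/def2-SVP raises the barrier, counted from the separated molecules, by 4.9 kcal/mol, both in electronic energy in the gas phase. For the third, set against B3LYP-D3(BJ)/def2-SVP, M06-2X/def2-TZVP//B3LYP-D3(BJ)/def2-SVP raises the barrier, counted from the separated molecules, by 5.5 kcal/mol, both in electronic energy in the gas phase. Two levels with other functionals remain. For the one that keeps the basis set of the geometry's own level, set against B3LYP-D3(BJ)/def2-SVP, PBE0-D3(BJ)/def2-SVP//B3LYP-D3(BJ)/def2-SVP lowers the barrier, counted from the separated molecules, by 1.4 kcal/mol, both in electronic energy in the gas phase. For the one that uses the third basis set of the group above, set against B3LYP-D3(BJ)/def2-SVP, ωB97M-V/def2-TZVP//B3LYP-D3(BJ)/def2-SVP raises the barrier, counted from the separated molecules, by 4.4 kcal/mol, both in electronic energy in the gas phase.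

The barriers themselves stand in the same order. The reference for all these shifts is a barrier of 13.1 kcal/mol in electronic energy above the separated molecules at B3LYP-D3(BJ)/def2-SVP in the gas phase. The first basis set of the group gives a barrier of 15.8 kcal/mol in electronic energy above the separated molecules at M06-2X/6-31G(d)//B3LYP-D3(BJ)/def2-SVP in the gas phase. The second gives a barrier of 18.0 kcal/mol in electronic energy above the separated molecules at M06-2X/6-311+G(d,p)//B3LYP-D3(BJ)/def2-SVP in the gas phase. The third gives a barrier of 18.7 kcal/mol in electronic energy above the separated molecules at M06-2X/def2-TZVP//B3LYP-D3(BJ)/def2-SVP in the gas phase. Of the two remaining levels, one gives a barrier of 11.7 kcal/mol in electronic energy above the separated molecules at PBE0-D3(BJ)/def2-SVP//B3LYP-D3(BJ)/def2-SVP in the gas phase. The other gives a barrier of 17.5 kcal/mol in electronic energy above the separated molecules at ωB97M-V/def2-TZVP//B3LYP-D3(BJ)/def2-SVP in the gas phase.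

The two sides of the step, the separate molecules and the product with its closed ring, are compared in the same order. The calculation starts with a reaction energy of -38.0 kcal/mol in electronic energy between the separate, relaxed molecules of the two sides at B3LYP-D3(BJ)/def2-SVP in the gas phase. The group of three basis sets brings a reaction energy of -42.8 kcal/mol in electronic energy between the separate, relaxed molecules of the two sides at M06-2X/6-31G(d)//B3LYP-D3(BJ)/def2-SVP in the gas phase. Its second member brings a reaction energy of -38.0 kcal/mol in electronic energy between the separate, relaxed molecules of the two sides at M06-2X/6-311+G(d,p)//B3LYP-D3(BJ)/def2-SVP in the gas phase. Its third member brings a reaction energy of -37.2 kcal/mol in electronic energy between the separate, relaxed molecules of the two sides at M06-2X/def2-TZVP//B3LYP-D3(BJ)/def2-SVP in the gas phase. The two other functionals close the series, the one with a reaction energy of -45.8 kcal/mol in electronic energy between the separate, relaxed molecules of the two sides at PBE0-D3(BJ)/def2-SVP//B3LYP-D3(BJ)/def2-SVP in the gas phase. The other has a reaction energy of -38.5 kcal/mol in electronic energy between the separate, relaxed molecules of the two sides at ωB97M-V/def2-TZVP//B3LYP-D3(BJ)/def2-SVP in the gas phase.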